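The question: which bonds change in the step drawn here, and what margin does a further step of its class call for?

Read off the drawing `COc1cccc([N+:6](=[CH2:3])[CH-:7]/[CH:10]=[CH:9]\[CH3:1])c1>>COc1cccc([N:6]([CH3:3])/[CH:7]=[CH:10]\[CH:9]=[CH2:1])c1`, C3 is a methylene group double-bonded to N6, and C1 is a methyl group on C9. N6, next to C3, carries the formal positive charge and also bears C7 and an aryl ring with a methoxy group meta to N6. C9, next to C1, carries one hydrogen and is double-bonded to C10.

As drawn, from left to right, this step is a [1,6] shift of hydrogen from a methyl group, cis to the dipole on the far carbon of the vinyl group, to the methylene end of a vinyl azomethine ylide, giving an N-methyl-1-aminodiene.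

On the left stands the ylide: C7, bonded to N6 and C10, carries one hydrogen and the formal negative charge, and the C9-C10 double bond is drawn with C1 and C7 cis. The chain C1, C9, C10, C7, N6, C3 links the two carbons that share H1. On the right stands a molecule with no formal charges: N6 holds three single bonds, C3 is a methyl group, C1 is a terminal methylene group, and the C7-C10 double bond is drawn with N6 and C9 cis. One bond is new, H1-C3, and one is gone, H1-C1: H1 passes from C1 to C3. N6-C3 drops to a single bond, and C9-C10 drops to a single bond. C10-C7 rises to a double bond, and C1-C9 rises to a double bond.

By reaction energy is meant the difference between the reactant and the product, each at its lowest located minimum; the comparison is of electronic energies in the gas phase; both levels are run on one set of geometries, from B3LYP-D3(BJ)/def2-SVP. At B3LYP-D3(BJ)/def2-SVP this step's reaction energy is -25.3 kcal/mol; at ωB97M-V/def2-TZVP it is -29.3 kcal/mol; that is a shift of -4.0 kcal/mol. Over 127 counted steps of this class, the median shift is -4.5 kcal/mol and eight of ten fall between -5.7 kcal/mol and -3.3 kcal/mol; this step, one of those counted, lies inside that span. For a further step in this class, the reaction energy at ωB97M-V/def2-TZVP is estimated as the one at B3LYP-D3(BJ)/def2-SVP less 4.5 kcal/mol, with a margin of 1.2 kcal/mol (how far that span reaches from its median); that margin is on the change of level alone. Worked on this step, -25.3 kcal/mol less 4.5 kcal/mol makes -29.8 kcal/mol; the calculation at ωB97M-V/def2-TZVP has -29.3 kcal/mol; the difference, 0.5 kcal/mol, is inside the margin; taken over unchanged, the value at B3LYP-D3(BJ)/def2-SVP would lie 4.0 kcal/mol from the one at ωB97M-V/def2-TZVP.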